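How high is the climb for this step, and where between its two ends does the saddle point lie?

The step as drawn: `COC(=O)C[N+:7](=[CH2:5])[B-:1](F)(F)[CH2:6]/[CH:9]=[CH:2]/C>>COC(=O)C[N:7]([CH2:5][C@@H:2](C)[CH:9]=[CH2:6])[B:1](F)F`.

As drawn, from left to right, this step is a transfer of the allyl group from boron to the imine carbon within the adduct of an allylborane with an imine, over a ring of six, giving an aminoborane.

On the left, N7 carries a formal plus charge and B1 a formal minus. B1 holds two fluorines and C6, and N7 holds B1, the methylene arm of the methyl ester, and C5 through a double bond. The chain runs C6, C9, C2, with a methyl group on C2. On the right, the formal charges are gone. C2-C5 forms and C6-B1 breaks. C9-C6 rises to a double bond, while C2-C9 and N7-C5 each drop to a single bond.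

How long are the two key bonds at the saddle point, how far has each come, and do the bonds change in a single sweep? B1, C6, C9, C2, C5 and N7 make up a ring of six atoms there, in a chair. The optimised structure has 2.08 Å for C2-C5 and 1.80 Å for C6-B1 at the transition state.

The charges are IAO charges and the bond orders are of Wiberg's kind, in the IAO basis, at B3LYP-D3(BJ)/def2-SVP. In these terms the saddle point has C2-C5 with a bond order of 0.43 at the transition state and C6-B1 with a bond order of 0.59. C2-C5 has made 42% of its change in bond order, and C6-B1 has made 29% of its change in bond order. The two forming and breaking bonds have made 35% of their change in bond order on average.

What about the bonds around the ring? The same structure has N7-C5 with a bond order of 1.38 and N7-B1 with a bond order of 0.85.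

Next, the path as a whole. Along the path the bonds change in one stage, with a synchronicity of 0.81 at the transition state. The transition state is early.

What does the imine carbon's charge do on the way up? The calculation has C5 with a charge of -0.04 e at the reactant end of the path and C5 with a charge of -0.09 e at the transition state.

Now the height. Energies are given in electronic energy at ωB97M-V/def2-TZVP//B3LYP-D3(BJ)/def2-SVP in the gas phase and a barrier is counted from the minimum at the reactant end of the path, unless something else is named. The climb comes out as a barrier of 6.8 kcal/mol in electronic energy above the minimum at the reactant end of the path at ωB97M-V/def2-TZVP//B3LYP-D3(BJ)/def2-SVP in the gas phase.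

And where does the step end? The aminoborane lies at a -26.7 kcal/mol reaction energy in electronic energy between the minima at the two ends of the path at ωB97M-V/def2-TZVP//B3LYP-D3(BJ)/def2-SVP in the gas phase.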